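Only the structures, the bonds that change, the level and the medium were open to the forecaster; every number of the calculation stayed hidden. The reaction as drawn is `CC(=O)c1cc[c:3]([C:1](=[O:8])[N-:9][Br:5])cc1>>CC(=O)c1cc[c:3]([N:9]=[C:1]=[O:8])cc1.[Br-:5]`. The step drawn here, read from left to right, is a Hofmann rearrangement of an N-haloamide anion to an isocyanate and a halide ion. On the left, C1 carries O8 and the anionic nitrogen N9, N9 carries Br5, and C1 is attached to the ring carbon C3. An acetyl group stands para to C3 on the ring. The drawing fixes the changes: C3-C1 breaks, C3-N9 forms and N9-Br5 breaks, and Br5 leaves as bromide.

The forecaster pictured a bridged arrangement with positive character at the migrating carbon. The forecaster reasoned that the acetyl group would make the aryl group a poorer migrating group, and that this should raise the barrier somewhat. The anionic nitrogen should push strongly and bromide should be an excellent leaving group, and the forecaster concluded that the step should remain fairly facile. The bond to bromide was expected to be stretched yet unbroken at the saddle point because the nitrogen lone pair should develop into the new pi bond. The forecaster expected the forming bond to the ring to stay long because the aryl shift should trail bromide departure and the electron-poor ring should be reluctant to bridge. The forecaster concluded that advanced bromide loss with a partial migration would give a central transition state.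

Now the energies. Barriers are counted from the reactant at its lowest located minimum; unless something else is named they are given in enthalpy, in a conductor-like polarizable continuum model of water, at PBE0-D3(BJ)/def2-TZVP//B3LYP-D3(BJ)/ma-def2-SVP (with p functions on hydrogen); the geometries were optimised in that medium too. The path has a single stage, and its saddle point has a single imaginary frequency of 483i cm-1. Overall the step has a -38.0 kcal/mol reaction energy in enthalpy between the separate, relaxed molecules of the two sides at PBE0-D3(BJ)/def2-TZVP//B3LYP-D3(BJ)/ma-def2-SVP (with p functions on hydrogen) in a conductor-like polarizable continuum model of water. For the climb, the calculation gives a barrier in enthalpy above the reactant at its lowest located minimum at PBE0-D3(BJ)/def2-TZVP//B3LYP-D3(BJ)/ma-def2-SVP (with p functions on hydrogen) in a conductor-like polarizable continuum model of water that comes to 16.5 kcal/mol. The blind forecast of 22.0 kcal/mol for the barrier in enthalpy above the reactant at its lowest located minimum at PBE0-D3(BJ)/def2-TZVP//B3LYP-D3(BJ)/ma-def2-SVP (with p functions on hydrogen) in a conductor-like polarizable continuum model of water lies 5.5 kcal/mol over the calculated value.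

The geometry comes next, starting with the bond to bromide. The optimised path has N9-Br5 at 1.93 Å at the reactant end of the path and then N9-Br5 at 2.55 Å at the transition state. The forecast of 2.50 Å for N9-Br5 is 0.05 Å shorter than the calculated value and counts as a hit. The new bond to the ring ends with C3-N9 at 1.39 Å at the product end of the path, and the saddle point holds C3-N9 at 1.92 Å at the transition state. On that distance, the forecast of 2.10 Å for C3-N9 is 0.18 Å longer than the calculated value. The old bond to the ring shows C3-C1 at 1.53 Å at the reactant end of the path and then C3-C1 at 1.62 Å at the transition state.

The remaining questions need a measure of bonding and of electron distribution: by bond order is meant the Wiberg bond order in the IAO basis, by charge the IAO charge, at B3LYP-D3(BJ)/ma-def2-SVP (with p functions on hydrogen). The leaving atom shows -0.06 e on Br5 at the reactant end of the path and then -0.69 e on Br5 at the transition state. The nitrogen it leaves shows -0.58 e on N9 at the reactant end of the path and then -0.35 e on N9 at the transition state. At the saddle point the three changing bonds have a bond order of 0.36 for C3-N9, a bond order of 0.65 for C3-C1 and a bond order of 0.32 for N9-Br5. The two bonds at C1 that remain have a bond order of 1.66 for C1-N9 and a bond order of 1.59 for C1-O8.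

The motion across the saddle point divides among the three bonds. C3-N9 makes up 50% of the stretching of the three forming and breaking bonds in the imaginary mode, and N9-Br5 makes up 41% of the stretching of the three forming and breaking bonds in the imaginary mode. C3-C1 makes up 9% of the stretching of the three forming and breaking bonds in the imaginary mode.

How far has each bond come? N9-Br5 has covered 66% of the way to its product bond order at the transition state, while C3-N9 has covered 33% of the way to its product bond order. C3-C1 has covered 32% of the way to its product bond order, and on average the three forming and breaking bonds stand at 44% of their change in bond order. The step as a whole shows a synchronicity of 0.74 at the transition state. Turning to the overall look of the saddle point, the blind forecast that the transition state would be central holds: the saddle point is central.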